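`CC[C:1]1=[CH:4][CH:9]=[C:10](C)[CH2:12][CH2:6]1.[CH2:7]=[CH2:11]`

An ethyl group sits on C1, right next to C6, and a methyl group sits on C10, right next to C12, in the six-membered ring of the left-hand molecule of this reaction: `CC[C:1]1=[CH:4][CH:9]=[C:10](C)[CH2:12][CH2:6]1.[CH2:7]=[CH2:11]>>CC[c:1]1[cH:4][cH:9][c:10](C)[cH:12][cH:6]1.[CH3:7][CH3:11]`. As drawn, from left to right, this step is a transfer of two hydrogens from a dihydroarene to an alkene, drawn as one step.

C6 and C12 are neighbouring ring methylene carbons joined by a single bond, and each carries two hydrogens, among them H6 on C6 and H12 on C12. The four other ring carbons hold two double bonds, C1-C4 and C9-C10, linked through C4-C9. The partner is ethene, with C7 and C11 joined by a double bond, each bearing two hydrogens and no other group. The two carbon-hydrogen bonds that break are H12-C12 and C6-H6. The two that form are H12-C7 and H6-C11. The ring in the product is a benzene ring, in which C6 and C12 each bear one hydrogen. C7-C11 drops to a single bond, and the new alkane is ethane, with three hydrogens on C7, H12 among them, and three on C11, H6 among them.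

Harmonic frequencies, geometries and energies all come from B3LYP-D3(BJ)/def2-SVP; ideal gases, 1 atm each, 298.15 K; both barriers are heights above the separated molecules; throughout this class two molecules meet at the saddle point. The Gibbs free energy of activation is the electronic barrier plus the changes in zero-point energy and thermal enthalpy, plus the entropy term, which is minus the temperature times the change in entropy. On this step a correction of +8.1 kcal/mol links the electronic barrier, 23.4 kcal/mol, to the barrier in free energy, 31.5 kcal/mol. The entropy term alone comes to +11.4 kcal/mol: at the saddle point two molecules move as one unit, and free motion has turned into vibration. 50 steps counted for the class: a median correction of +8.7 kcal/mol, four in five between +8.4 kcal/mol and +9.8 kcal/mol; this step's correction lies under that range. Adding 8.7 kcal/mol to the electronic barrier of each of these steps gave the one in free energy to within 1.1 kcal/mol in at least four cases in five: the margin to keep. For this step the sum is 32.1 kcal/mol, the computed barrier 31.5 kcal/mol: a gap of 0.6 kcal/mol, inside the margin; the margin is the longer of that range's two sides from the median, so a step beyond the end nearer the median can still lie inside it. With the geometries unchanged, a better level, ωB97M-V/def2-TZVP, gives this step an electronic barrier of 34.2 kcal/mol.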